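Before any number, what can actually be seen? The step as drawn is `COC(=O)C[N+:4](=[CH2:6])[O-:7].N#CC[N:3]=[CH2:9]>>COC(=O)C[N:4]1[CH2:6][CH2:9][N:3](CC#N)[O:7]1`. In one molecule, N4 has a formal positive charge and O7 a formal negative charge, and C6 is a methylene end double-bonded to N4. The third substituent on N4 is a methylene group that leads on to the ester group. In the other molecule, C9 is a methylene end double-bonded to N3, and N3 bears the cyanomethyl group. The two substituents therefore sit on nitrogen atoms, and the reacting carbons, C6 and C9, carry hydrogens alone.

What has to change? Two bonds form, C6-C9 and O7-N3. C6-N4 drops to a single bond, and so does C9-N3. The product contains a five-membered ring, running N4, C6, C9, N3, O7 and back to N4.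

The step drawn here, read from left to right, is a 1,3-dipolar cycloaddition of a nitrone to an imine. This way round is one of two ways in which these two partners could add; calculation alone does not settle which way such partners take in an experiment.

What stands behind any barrier for this step? A structure must come before an energy. The saddle point and the minima on both sides were optimised at B3LYP-D3(BJ)/def2-SVP in gas phase. The saddle point is endo, and at it the reacting atoms form a ring of five atoms. Every other level here is a single point on those same geometries. Three things remain open. How high is the barrier at each level? What reaction energy does each level give? How far does each single point stand from the geometry's own level?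

Energies are given in electronic energy at B3LYP-D3(BJ)/def2-SVP in the gas phase and a barrier is counted from the separated molecules, unless something else is named. In the calculation, the step has a barrier of 10.2 kcal/mol above the separated molecules, in electronic energy at B3LYP-D3(BJ)/def2-SVP in the gas phase. On the same basis set, the next single point yields a barrier of 18.8 kcal/mol above the separated molecules, in electronic energy at B3LYP/def2-SVP//B3LYP-D3(BJ)/def2-SVP in the gas phase. A change of basis set alone brings a barrier of 17.3 kcal/mol above the separated molecules, in electronic energy at B3LYP-D3(BJ)/def2-TZVP//B3LYP-D3(BJ)/def2-SVP in the gas phase. Another functional with another basis set gives a barrier of 17.5 kcal/mol above the separated molecules, in electronic energy at M06-2X/6-311+G(d,p)//B3LYP-D3(BJ)/def2-SVP in the gas phase. Another functional on the original basis set gives a barrier of 8.3 kcal/mol above the separated molecules, in electronic energy at PBE0-D3(BJ)/def2-SVP//B3LYP-D3(BJ)/def2-SVP in the gas phase.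

And the two ends of the step, what lies between them? Does the sign of the reaction energy stay the same from level to level? The geometry's own level assigns a reaction energy of -4.3 kcal/mol between the separate, relaxed molecules of the two sides, in electronic energy at B3LYP-D3(BJ)/def2-SVP in the gas phase. Next comes a reaction energy of 3.3 kcal/mol between the separate, relaxed molecules of the two sides, in electronic energy at B3LYP/def2-SVP//B3LYP-D3(BJ)/def2-SVP in the gas phase. The change of basis set brings a reaction energy of 3.8 kcal/mol between the separate, relaxed molecules of the two sides, in electronic energy at B3LYP-D3(BJ)/def2-TZVP//B3LYP-D3(BJ)/def2-SVP in the gas phase. The third single point yields a reaction energy of -6.1 kcal/mol between the separate, relaxed molecules of the two sides, in electronic energy at M06-2X/6-311+G(d,p)//B3LYP-D3(BJ)/def2-SVP in the gas phase. The fourth gives a reaction energy of -10.8 kcal/mol between the separate, relaxed molecules of the two sides, in electronic energy at PBE0-D3(BJ)/def2-SVP//B3LYP-D3(BJ)/def2-SVP in the gas phase.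

How large is each shift in the barrier, then, level by level? In the same order, from B3LYP-D3(BJ)/def2-SVP to B3LYP/def2-SVP//B3LYP-D3(BJ)/def2-SVP the barrier, counted from the separated molecules, rises by 8.6 kcal/mol; both barriers are in electronic energy in the gas phase. For the change of basis set, from B3LYP-D3(BJ)/def2-SVP to B3LYP-D3(BJ)/def2-TZVP//B3LYP-D3(BJ)/def2-SVP the barrier, counted from the separated molecules, rises by 7.1 kcal/mol; both barriers are in electronic energy in the gas phase. With functional and basis set both changed, from B3LYP-D3(BJ)/def2-SVP to M06-2X/6-311+G(d,p)//B3LYP-D3(BJ)/def2-SVP the barrier, counted from the separated molecules, rises by 7.3 kcal/mol; both barriers are in electronic energy in the gas phase. Finally, on the original basis set, from B3LYP-D3(BJ)/def2-SVP to PBE0-D3(BJ)/def2-SVP//B3LYP-D3(BJ)/def2-SVP the barrier, counted from the separated molecules, falls by 1.9 kcal/mol; both barriers are in electronic energy in the gas phase.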